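The forecaster saw only drawn structures, the list of bonds that change, and the stipulation that the six reacting atoms meet in a boat. It saw no energy, no distance and no bond order. The starting material is `C=C(CO)CCC(=C)CO`, drawn with labels as `OC[C:1](=[CH2:6])[CH2:8][CH2:2][C:5](CO)=[CH2:3]`. Two terminal methylene carbons, C6 and C3, stand at the outer ends of a chain whose middle is the single bond C8-C2. The inner alkene carbons C1 and C5 each carry a hydroxymethyl group. In the step under discussion C6-C3 forms and C8-C2 breaks. C1-C8 and C2-C5 each rise to a double bond, while C6-C1 and C5-C3 each drop to a single bond. The product, `C=C(CO)CCC(=C)CO`, is the same molecule as the reactant with its carbon atoms in exchanged roles.

From that identity the forecaster reasoned that the step should be thermoneutral and that the transition state should be symmetric. It expected the two partial bonds to be equal in length, and it expected the saddle point to be central between the two ends. On the barrier, the forecaster argued that a boat would set the two allyl-like fragments eclipsed over one another, and that a repulsive contact between C1 and C5 would make this route costlier than a chair. The forecaster thought that the hydroxymethyl groups on C1 and C5 would stabilise allyl-radical-like character at the transition state, but was probably mistaken, since that character lies on the end carbons of each fragment and C1 and C5 are the middle ones. It expected that relief to be weak for such a group, and it expected part of the relief to be cancelled by contacts between the hydroxyl groups that the reactant minimum might give up. For the geometry, the forecaster mistakenly assumed that a boat would be tighter than a chair, when in a Cope rearrangement the boat is normally the looser of the two, and it assumed that the substitution on C1 and C5 would loosen the array again. Its guessed value for both distances was therefore a compromise between these two expected effects.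

The geometry comes before the energy. At the optimised saddle point, which carries a single imaginary frequency of 497i cm-1, the six reacting atoms form the ring with C6-C3 measuring 2.22 Å at the transition state. The forecast of 2.25 Å for C6-C3 is 0.03 Å longer than the calculated value and counts as a hit. The bond across the ring starts with C8-C2 measuring 1.55 Å at the reactant end of the path, and the saddle point has C8-C2 measuring 2.19 Å at the transition state. On this second distance, the forecast of 2.25 Å for C8-C2 is 0.06 Å longer than the calculated value and counts as a hit. The motion along the imaginary mode can be divided between the two contacts: of the stretching of the two forming and breaking bonds in the imaginary mode, C6-C3 makes up 50%.

The next question is how far the electronic reorganisation has gone, and a convention is needed for it: the bond orders are of Wiberg's kind, in the IAO basis and the charges are IAO charges. The analysis assigns a bond order of 0.40 for C6-C3 at the transition state and a bond order of 0.41 for C8-C2. The four bonds of the two allyl-like fragments show a bond order of 1.44 for C1-C8, a bond order of 1.44 for C2-C5 and a bond order of 1.45 for C6-C1, with a bond order of 1.45 for C5-C3 completing the set. Expressed as progress, on average the two forming and breaking bonds stand at 49% of their change in bond order. As to where the saddle point lies along the path, the blind forecast that the transition state would be central holds: the transition state is central.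

The energy remains. Its convention is stated once: what follows is electronic energy with zero-point energy at B3LYP-D3(BJ)/def2-SVP in the gas phase wherever nothing else is named, with each barrier counted from the minimum at the reactant end of the path. Between the two end points the calculation finds a 0.3 kcal/mol reaction energy in electronic energy with zero-point energy between the minima at the two ends of the path at B3LYP-D3(BJ)/def2-SVP in the gas phase. The climb to the boat saddle point comes out as a 38.7 kcal/mol barrier in electronic energy with zero-point energy above the minimum at the reactant end of the path at B3LYP-D3(BJ)/def2-SVP in the gas phase. The blind forecast of 39.0 kcal/mol for the barrier in electronic energy with zero-point energy above the minimum at the reactant end of the path at B3LYP-D3(BJ)/def2-SVP in the gas phase lies 0.3 kcal/mol over the calculated value and counts as a hit.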